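Five reacting atoms make up the ring in which the bonds change, and the whole step is drawn here: `CCC(=O)[C:4]#[N+:2][N-:9]C.N#CC[N:5]=[CH2:7]>>CCC(=O)[C:4]1=[N:2][N:9](C)[CH2:7][N:5]1CC#N`. The step drawn here, read from left to right, is a 1,3-dipolar cycloaddition of a nitrile imine to an imine. C4, N2 and N9 belong to `CCC(=O)[C:4]#[N+:2][N-:9]C`, where C4 carries the ketone group and N9 carries the methyl group. N5 and C7 belong to `[CH2:7]=[N:5]CC#N`, where C7 is the methylene end and N5 holds the cyanomethyl group. Two new bonds close the ring, C4-N5 and N9-C7. N5-C7 drops to a single bond. C4-N2 is drawn triple on the left and double on the right.

As someone planning a reaction, I want one figure for the climb to the saddle point. How high is that climb? Which kind of energy does a quoted figure belong to, and from which starting point is it counted?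

Here is the convention to start from: unless the sentence names something else, read every energy as electronic energy at ωB97M-V/def2-TZVP on geometries from B3LYP-D3(BJ)/def2-SVP in the gas phase and every barrier as measured from the separated molecules. On that footing the step has a 3.5 kcal/mol barrier at ωB97M-V/def2-TZVP//B3LYP-D3(BJ)/def2-SVP in the gas phase, in electronic energy, above the separated molecules. Zero-point energy comes in next, and the calculation then has a 5.1 kcal/mol barrier at ωB97M-V/def2-TZVP//B3LYP-D3(BJ)/def2-SVP in the gas phase, in electronic energy with zero-point energy, above the separated molecules. Enthalpy gives a 4.4 kcal/mol barrier at ωB97M-V/def2-TZVP//B3LYP-D3(BJ)/def2-SVP in the gas phase, in enthalpy, above the separated molecules. Free energy gives an 18.9 kcal/mol barrier at ωB97M-V/def2-TZVP//B3LYP-D3(BJ)/def2-SVP in the gas phase, in free energy (harmonic, 1 atm), above the separated molecules.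

The soft vibrations can be handled another way: the treatment of low modes after Grimme places each vibration's entropy between that of a harmonic oscillator and that of a free rotor, the softer the vibration the closer to the rotor, while zero-point energy and enthalpy stay harmonic. That treatment gives a 19.1 kcal/mol barrier at ωB97M-V/def2-TZVP//B3LYP-D3(BJ)/def2-SVP in the gas phase, in free energy (low modes after Grimme, 1 atm), above the separated molecules.

The standard state is the next thing to change. The harmonic treatment then gives a 17.0 kcal/mol barrier at ωB97M-V/def2-TZVP//B3LYP-D3(BJ)/def2-SVP in the gas phase, in free energy (harmonic, 1 M), above the separated molecules. The low-mode treatment gives a 17.2 kcal/mol barrier at ωB97M-V/def2-TZVP//B3LYP-D3(BJ)/def2-SVP in the gas phase, in free energy (low modes after Grimme, 1 M), above the separated molecules.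

Does the count have a second place to start? From the complex the step has a 9.5 kcal/mol barrier at ωB97M-V/def2-TZVP//B3LYP-D3(BJ)/def2-SVP in the gas phase, in electronic energy, above the complex of the two partners. The same complex gives a 12.7 kcal/mol barrier at ωB97M-V/def2-TZVP//B3LYP-D3(BJ)/def2-SVP in the gas phase, in free energy (harmonic, 1 M), above the complex of the two partners. Counted from the complex of the two partners the barrier in electronic energy at B3LYP-D3(BJ)/def2-SVP in the gas phase is 8.6 kcal/mol higher than counted from the separated molecules. The depth of the complex is no sharp number here: in a double-zeta basis close partners borrow each other's basis functions, and that lowers both the complex and the transition state by a few kcal/mol against the separated molecules.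

Where does the step lead, once the ring is closed? The ring closure has a reaction energy of -45.4 kcal/mol at B3LYP-D3(BJ)/def2-SVP in the gas phase, in electronic energy, between the minima at the two ends of the path. The step has a reaction energy of -50.4 kcal/mol at ωB97M-V/def2-TZVP//B3LYP-D3(BJ)/def2-SVP in the gas phase, in electronic energy, between the minima at the two ends of the path.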